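The bonds to be made and broken can be read from the reaction as drawn, `O=[N+]([O-])c1cccc([C:6]#[CH:9])c1.C[B:3](Cl)[Cl:8]>>C[B:3](Cl)/[C:6](c1cccc([N+](=O)[O-])c1)=[CH:9]\[Cl:8]`. C6-B3 forms and C9-Cl8 forms, while B3-Cl8 breaks. Boron keeps its methyl group and its other chlorine, and Cl8 ends up on the terminal carbon C9. C6, the alkyne carbon that carries the ring with the nitro group, ends up bonded to boron. The C6-C9 triple bond of the alkyne becomes a double bond in the product, and the nitro group stays untouched. As drawn, from left to right, this step is a haloboration of an alkyne, boron and the halogen adding to one side over four centres.

Which structures do the energies belong to? The saddle point joining the two sides was optimised at B3LYP-D3(BJ)/def2-SVP for the gas phase, and the minima on both sides were optimised in the same way. Every other level here is a single point on those geometries.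

How high does the saddle point lie at the geometry's own level? Energies are given in electronic energy at B3LYP-D3(BJ)/def2-SVP in the gas phase and a barrier is counted from the separated molecules, unless something else is named. On that footing, the calculation finds a barrier of 17.4 kcal/mol at B3LYP-D3(BJ)/def2-SVP in the gas phase, in electronic energy, above the separated molecules.

What does a second basis set give for the same saddle point? On those geometries the answer is a barrier of 16.9 kcal/mol at B3LYP-D3(BJ)/6-31G(d)//B3LYP-D3(BJ)/def2-SVP in the gas phase, in electronic energy, above the separated molecules.

And what does a different functional, with its own basis set, give for these structures? On the same geometries the calculation arrives at a barrier of 22.0 kcal/mol at M06-2X/6-311+G(d,p)//B3LYP-D3(BJ)/def2-SVP in the gas phase, in electronic energy, above the separated molecules.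

Now the two sides of the step: how far apart do they lie at each level? The geometry's own level assigns the step a -15.7 kcal/mol reaction energy at B3LYP-D3(BJ)/def2-SVP in the gas phase, in electronic energy, between the separate, relaxed molecules of the two sides. The second basis set gives a -16.9 kcal/mol reaction energy at B3LYP-D3(BJ)/6-31G(d)//B3LYP-D3(BJ)/def2-SVP in the gas phase, in electronic energy, between the separate, relaxed molecules of the two sides. The different functional gives a -11.5 kcal/mol reaction energy at M06-2X/6-311+G(d,p)//B3LYP-D3(BJ)/def2-SVP in the gas phase, in electronic energy, between the separate, relaxed molecules of the two sides.

How far does each single-point barrier stand from the barrier at the geometry's own level, and in which direction? Taking the second basis set to begin with, set against B3LYP-D3(BJ)/def2-SVP, B3LYP-D3(BJ)/6-31G(d)//B3LYP-D3(BJ)/def2-SVP moves the barrier, counted from the separated molecules, by 0.5 kcal/mol: the two values count as about the same; both barriers are in electronic energy in the gas phase. Then comes the different functional: set against B3LYP-D3(BJ)/def2-SVP, M06-2X/6-311+G(d,p)//B3LYP-D3(BJ)/def2-SVP raises the barrier, counted from the separated molecules, by 4.6 kcal/mol; both barriers are in electronic energy in the gas phase.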